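`CC(=O)OC[C:6](COC(C)=O)=[O+:7][O-:3].[OH2:2]`

Bonds to track: C6-O2, O3-H2 and O2-H2, in this step: `CC(=O)OC[C:6](COC(C)=O)=[O+:7][O-:3].[OH2:2]>>CC(=O)OC[C:6](COC(C)=O)([O:7][OH:3])[OH:2]`. As drawn, from left to right, this step is an addition of the O-H bond of a single water or alcohol molecule across a carbonyl oxide, computed in the gas phase.

Left side, two molecules. The carbonyl oxide is `CC(=O)OC[C:6](COC(C)=O)=[O+:7][O-:3]`: its carbon C6 is double-bonded to O7, O7 carries a formal plus and the terminal O3 a formal minus. Each of the two arms on C6 is a methylene group capped by an acetate ester. The partner is plain water, `[OH2:2]`, with O2 as its oxygen and H2 as the hydrogen that changes owner. Right side, one molecule: `CC(=O)OCC(O)(COC(C)=O)OO`.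

New on the product side: C6-O2, which joins the water oxygen to the carbon, and O3-H2, which caps the terminal oxygen. Gone: O2-H2. C6-O7 drops to a single bond. C6 has three bonded neighbours on the left and four on the right. O2 ends up in a hydroxyl group on C6, and O7 and O3 make up a hydroperoxy group on that same carbon, the labelled chain reading C6, O7, O3, H2. Both formal charges are gone on the right side, with O7 and O3 neutral there.

Everything here is at B3LYP-D3(BJ)/def2-SVP in the gas phase, the geometries and harmonic frequencies too; both reaction energies are taken between the separate, relaxed molecules of the two sides, the reactant side's energy being taken off the product side's; in this class two molecules become one; each species counts as an ideal gas at 1 atm, 298.15 K. A correction of +16.3 kcal/mol leads from this step's reaction energy of -52.8 kcal/mol in electronic energy to -36.5 kcal/mol in free energy. +12.7 kcal/mol is the entropy term by itself: two freely moving molecules have become one, which trades translation and rotation for vibration; the rest of the correction, +3.6 kcal/mol, is zero-point energy and thermal enthalpy. Over 22,021 computed steps of every class in which two molecules become one (up to 28 non-hydrogen atoms), the median correction is +18.1 kcal/mol, four in five from +16.1 kcal/mol to +19.7 kcal/mol; a step of an unknown class can go by this: add 18.1 kcal/mol to its electronic reaction energy, give or take 2.0 kcal/mol. That margin comes from the classes counted, most of them cycloadditions, and does not hold for every class: many steps that join two molecules add only about 15 kcal/mol. For the 95 steps counted in this class alone the correction has a median of +15.4 kcal/mol and spans +13.6 kcal/mol to +16.6 kcal/mol in four cases of five; the step told here stands inside that range. For a further step of the class: add 15.4 kcal/mol to its electronic reaction energy to obtain the one in free energy; margin 1.8 kcal/mol, as far as that range reaches from the median; it is the correction's spread that the margin measures: how accurate the reaction energy is at this level is another matter. Here the rule by the count of molecules yields -34.7 kcal/mol and the calculation -36.5 kcal/mol: a gap of 1.8 kcal/mol, inside that rule's margin of 2.0 kcal/mol. By the class's median, -52.8 kcal/mol plus 15.4 kcal/mol, the estimate for this step is -37.4 kcal/mol: a gap of 0.9 kcal/mol to the computed -36.5 kcal/mol, inside the class's margin of 1.8 kcal/mol; of the two the class's rule lands nearer.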